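The forecaster saw the structures and the list of bonds that change. It saw no energy and no length. I look at what it looked at: `c1ccccc1O[C@:1]([O-:11])([NH2+:3][C@H]1[C@H](c2cc(-c3ccsc3)[nH]n2)C(=NNC1=O)C)OC(C)(C)C.[c:5]1(=[O:7])cccc[nH:4]1>>[nH]1c(cc([C@H]2[C@@H](C(=O)NN=C2C)[NH:3][C@@:1](Oc2ccccc2)(OC(C)(C)C)[OH:11])n1)-c1ccsc1.c1c[c:5]([OH:7])[n:4]cc1`. The drawing shows a proton relay through 2-pyridone that turns a zwitterionic tetrahedral adduct into the neutral one.

I read the drawing. In the substrate C1 carries four single bonds: to N3, to O11, to a phenoxy group and to a tert-butoxy group. N3 carries H3 and a positive formal charge. O11 carries a negative formal charge. N3 is attached to a six-membered ring that holds two adjacent nitrogens. In the pyridone N4 carries H4 and C5 carries O7. Two bonds form: O11-H4 and H3-O7. Two bonds break: N3-H3 and N4-H4. In the products the former H4 sits on O11 and the former H3 sits on O7. There N3 and O11 carry no formal charge.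

Now the forecaster's reasoning. The forecaster reasoned that separated charges would be very unfavorable in the gas phase. It thought that only proximity and contacts to the pyridone would stabilize them. It expected a shallow basin for the reactants. It reasoned that no heavy atoms would need to move much. It pictured the pyridone bridging both sites in a roomy ring. The forecaster concluded with one figure for the barrier.

I follow it to H4. The forecaster argued that O11 should be by far the strongest base present. It judged the N4-H4 bond fairly acidic. It expected that bond to be stretched in the reactants by a strong contact to O11. H4 should sit near the middle at the saddle point. It should lie slightly closer to O11 than to N4. The forecaster reasoned that O11 was the stronger base. It assumed that a bond from oxygen to hydrogen was intrinsically the shorter kind. The forecaster inferred a length for each of these two bonds.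

Now I turn to the calculation. Both geometries and energies come from the neural network potential OrbMol v2. Barriers count from the path's first minimum, in gas-phase electronic energy; at the reactant end the molecules lie together as a single complex.

How high is the climb? The computation returns a barrier of 5.5 kcal/mol. The blind forecast of 3.0 kcal/mol for the barrier turned out 2.5 kcal/mol too low. A single conformer and arrangement of the partners was followed, and a lower one is not ruled out.

Next come the two protons. I take H3 and keep H4 for the close. The reactant has N3-H3 at 1.05 Å in the path's first minimum. The saddle point has an N3-H3 separation of 1.33 Å at the saddle point beside an H3-O7 distance of 1.18 Å in the transition structure. In the product I find H3-O7 of length 0.99 Å at the end of the path.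

I want bond orders as well. GFN2-xTB supplied the Wiberg bond orders. For H3 the saddle point has N3-H3 with a bond order of 0.40 in the transition structure beside H3-O7 with a bond order of 0.47. I look at C1-O11 and O7-C5 too. There I read C1-O11 with a bond order of 1.18 and O7-C5 with a bond order of 1.31.

Now H4. The reactant has N4-H4 of length 1.04 Å at the path's reactant end. The saddle point has an N4-H4 distance of 1.15 Å at the saddle point. The forecast of 1.28 Å for N4-H4 proved 0.13 Å too long. N4-H4 at the saddle point, 1.15 Å, is shorter than N3-H3, 1.33 Å. For H4 the bond orders at the saddle point give N4-H4 with a bond order of 0.60 in the transition state beside O11-H4 with a bond order of 0.28.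

One bond remains. In the product I find O11-H4 of length 1.00 Å at the product end. The saddle point has O11-H4 measuring 1.35 Å at the transition state. The forecast of 1.22 Å for O11-H4 came out 0.13 Å too short. The potential was built to copy ωB97M-V/def2-TZVPD. To match DFT on steps of this kind, the energy of the saddle point was lowered by three tenths of a kcal/mol. Zero-point energy is missing from the electronic energies, while a hydrogen moves in this step.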